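What does the barrier of the step `C=C/C=C/[c:9]1o[cH:1][cH:3][cH:2]1.C/[CH:4]=[CH:7]\C=O>>C=C/C=C/[C@:9]12O[C@H:1]([CH:3]=[CH:2]1)[C@H:4](C)[C@@H:7]2C=O` come to at each level of theory?

At the saddle point the reacting atoms form a ring of six atoms: C9, C2, C3, C1, C4 and C7. In the drawn reactants, C9 and C1 are the two carbons bonded to oxygen in the five-membered ring, and C9 carries the four-carbon chain. In the other molecule, C7 bears the formyl group and C4 the methyl group. Two bonds form, C9-C7 and C1-C4. C2-C3 rises to a double bond. C9-C2 drops to a single bond, C3-C1 drops to a single bond and C7-C4 drops to a single bond. The step drawn here, read from left to right, is a Diels-Alder reaction. The transition state is endo, with the formyl group s-cis to the reacting C7-C4 double bond.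

The saddle point and the minima on both sides were optimised at B3LYP-D3(BJ)/def2-SVP, and every other level here is a single point on those geometries. What does each of those levels do to the barrier of this one saddle point? How high is the barrier at each of them, and what reaction energy goes with each?

Unless something else is named, barriers are counted from the separated molecules and given in electronic energy, in the gas phase, at B3LYP-D3(BJ)/def2-SVP.

The shifts come first, and the next two concern a change of basis set alone. Set against B3LYP-D3(BJ)/def2-SVP, B3LYP-D3(BJ)/6-31G(d)//B3LYP-D3(BJ)/def2-SVP lowers the barrier, counted from the separated molecules, by 1.2 kcal/mol; both barriers are in electronic energy in the gas phase. Set against B3LYP-D3(BJ)/def2-SVP, B3LYP-D3(BJ)/def2-TZVP//B3LYP-D3(BJ)/def2-SVP raises the barrier, counted from the separated molecules, by 2.5 kcal/mol; both barriers are in electronic energy in the gas phase.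

The next two levels carry another functional, on those same two basis sets. Set against B3LYP-D3(BJ)/def2-SVP, M06-2X/6-31G(d)//B3LYP-D3(BJ)/def2-SVP raises the barrier, counted from the separated molecules, by 2.1 kcal/mol; both barriers are in electronic energy in the gas phase. Set against B3LYP-D3(BJ)/def2-SVP, M06-2X/def2-TZVP//B3LYP-D3(BJ)/def2-SVP raises the barrier, counted from the separated molecules, by 4.7 kcal/mol; both barriers are in electronic energy in the gas phase.

The remaining level carries a third functional, on the triple-zeta basis set. Set against B3LYP-D3(BJ)/def2-SVP, ωB97M-V/def2-TZVP//B3LYP-D3(BJ)/def2-SVP raises the barrier, counted from the separated molecules, by 4.9 kcal/mol; both barriers are in electronic energy in the gas phase.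

What, then, are the barriers themselves? The barrier in electronic energy above the separated molecules in the gas phase, always with the saddle point and the minima on both sides as optimised at B3LYP-D3(BJ)/def2-SVP, comes to 14.2 kcal/mol at B3LYP-D3(BJ)/def2-SVP, 13.0 kcal/mol at B3LYP-D3(BJ)/6-31G(d), 16.7 kcal/mol at B3LYP-D3(BJ)/def2-TZVP, 16.3 kcal/mol at M06-2X/6-31G(d), 18.9 kcal/mol at M06-2X/def2-TZVP and 19.1 kcal/mol at ωB97M-V/def2-TZVP.

Now the reaction energies, in the same order of levels. The step comes with a reaction energy of 0.3 kcal/mol in electronic energy between the separate, relaxed molecules of the two sides at B3LYP-D3(BJ)/def2-SVP in the gas phase. Next in the series stands a reaction energy of -1.3 kcal/mol in electronic energy between the separate, relaxed molecules of the two sides at B3LYP-D3(BJ)/6-31G(d)//B3LYP-D3(BJ)/def2-SVP in the gas phase. Then comes a reaction energy of 4.5 kcal/mol in electronic energy between the separate, relaxed molecules of the two sides at B3LYP-D3(BJ)/def2-TZVP//B3LYP-D3(BJ)/def2-SVP in the gas phase. The series goes on with a reaction energy of -8.4 kcal/mol in electronic energy between the separate, relaxed molecules of the two sides at M06-2X/6-31G(d)//B3LYP-D3(BJ)/def2-SVP in the gas phase. After it stands a reaction energy of -3.9 kcal/mol in electronic energy between the separate, relaxed molecules of the two sides at M06-2X/def2-TZVP//B3LYP-D3(BJ)/def2-SVP in the gas phase. The series closes with a reaction energy of -8.6 kcal/mol in electronic energy between the separate, relaxed molecules of the two sides at ωB97M-V/def2-TZVP//B3LYP-D3(BJ)/def2-SVP in the gas phase.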